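A: The forecaster saw the structures, the bonds that change, the level, the medium and what was asked. No number of the calculation reached it. The step as drawn is `C[CH2:4][C:7](C)([C:2]#[C:1]O)[OH:6]>>[H]/[O+]=[C-:1]/[C:2]([CH2:4]C)=[C:7](/C)[OH:6]`.

B: Read the left side for me. What sits on C7?

A: Four groups: the hydroxyl oxygen O6, a methyl group, an ethyl group joined through its methylene carbon C4, and the alkyne carbon C2. C2 is triply bonded to C1, and C1 carries a second hydroxyl group.

B: And the right side?

A: C4 now stands on C2, and C7 keeps O6 and its methyl group. C4-C2 forms, C7-C4 breaks, C7-C2 rises to a double bond, C2-C1 drops to a single bond and the bond from C1 to its hydroxyl oxygen rises to a double bond. C1 bears a formal minus charge beside an oxygen with a formal plus charge.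

B: So the ethyl group shifts by one atom, from C7 to C2. What did the forecaster make of that shift?

A: The forecaster pictured C4 bridging the C7-C2 edge, partly bonded to both carbons.

B: And how costly did that look?

A: The forecaster reasoned that no charged intermediate would assist the shift. It thought a triple-bonded carbon like C2 a poor acceptor of a saturated migrating group. A simple primary alkyl group should find no stabilisation in the bridge. The hydroxyl group on C7 should help as C4 leaves, but the forecaster judged the product a high-energy species. The forecaster concluded that the barrier would be very high.

B: What about the geometry of the bridge?

A: The forecaster assumed that both partial bonds would be stretched to comparable lengths. It expected C7-C4 to be slightly the longer of the two. It inferred a central transition state from those comparable lengths.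

B: Then to the calculation. How high is the climb?

A: Barriers are counted from the minimum at the reactant end of the path; unless something else is named they are given in electronic energy, in the gas phase, at ωB97M-V/def2-TZVP//B3LYP-D3(BJ)/def2-SVP. In the calculation, the barrier in electronic energy above the minimum at the reactant end of the path in the gas phase, always with the saddle point and the minima on both sides as optimised at B3LYP-D3(BJ)/def2-SVP, comes to 55.9 kcal/mol at B3LYP-D3(BJ)/def2-SVP, 60.4 kcal/mol at M06-2X/def2-TZVP and 58.0 kcal/mol at ωB97M-V/def2-TZVP. The blind forecast of 45.0 kcal/mol for the barrier in electronic energy above the minimum at the reactant end of the path at ωB97M-V/def2-TZVP//B3LYP-D3(BJ)/def2-SVP in the gas phase lies 13.0 kcal/mol under the calculated value.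

B: Does anything sit between the two ends?

A: The path runs in one stage.

B: Take the new bond. What do the optimised structures show?

A: They have C4-C2 at 1.51 Å at the product end of the path and C4-C2 at 1.85 Å at the transition state. The forecast of 2.05 Å for C4-C2 is 0.20 Å longer than the calculated value.

B: And the bond that goes?

A: The path starts with C7-C4 at 1.55 Å at the reactant end of the path and passes through C7-C4 at 2.01 Å at the transition state. The forecast of 2.10 Å for C7-C4 is 0.09 Å longer than the calculated value and counts as a hit.

B: Put the two side by side.

A: C7-C4 at the transition state, 2.01 Å, is longer than C4-C2, 1.85 Å.

B: Lengths leave the electrons open. What do the atoms carry?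

A: Charges are IAO charges and bond orders are Wiberg bond orders in the IAO basis, at B3LYP-D3(BJ)/def2-SVP. The carbon bearing O6 runs from 0.24 e on C7 at the reactant end of the path to 0.31 e on C7 at the transition state. The migrating carbon runs from -0.23 e on C4 at the reactant end of the path to -0.21 e on C4 at the transition state.

B: And the bonds themselves?

A: The saddle point has a C4-C2 bond order of 0.46 and a C7-C4 bond order of 0.44. Around them stand a C2-C1 bond order of 1.93, a C7-C2 bond order of 1.20 and a C7-O6 bond order of 1.10. C4-C2 has covered 46% of the way to its product bond order, and C7-C4 has covered 55% of the way to its product bond order.

B: Overall, then, where on the path does the saddle point stand?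

A: On average the two forming and breaking bonds stand at 50% of their change in bond order. The blind forecast that the transition state would be central holds: the saddle point is central.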